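`C=C/[C:3](C(C)=O)=[CH:8]\[CH:2]=[CH:6]/[CH3:9]`

Let's read the structures before we ask about any energy. C3 carries an acetyl group and a vinyl group, and a double bond joins it to C8. From C8 a single bond leads to C2, C2 is double-bonded to C6, and C6 carries the methyl group C9. Written out, the step is `C=C/[C:3](C(C)=O)=[CH:8]\[CH:2]=[CH:6]/[CH3:9]>>C=C[C@@H:3](C(C)=O)/[CH:8]=[CH:2]\[CH:6]=[CH2:9]`.

The step drawn here, read from left to right, is a [1,5]-sigmatropic hydrogen shift.

Which bonds must change? H9 leaves C9 and lands on C3, so H9-C9 breaks and H9-C3 forms. Along the chain, C8-C3 drops to a single bond, C2-C8 rises to a double bond, C6-C2 drops to a single bond and C9-C6 rises to a double bond. In the product, C3 holds the former H9, the acetyl group, the vinyl group and the chain through C8, and C9 is a methylene end on C6. As drawn, the acetyl group and the vinyl group stay on C3 from start to end.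

Where do the geometries come from? The saddle point and the minima on both sides were optimised at B3LYP-D3(BJ)/def2-SVP, and every other level in this case is a single point on those geometries. That leaves you two open questions. How high is the barrier, and how far does its number differ from level to level? And what is the reaction energy at each of these levels?

Here the level is B3LYP-D3(BJ)/def2-SVP in the gas phase, energies are told in electronic energy and a barrier is measured from the reactant at its lowest located minimum, save where something else is named.

Take the shifts before the barriers themselves. What does your first single point do? With B3LYP-D3(BJ)/def2-SVP as the reference, B3LYP/6-31G(d)//B3LYP-D3(BJ)/def2-SVP gives a barrier, counted from the reactant at its lowest located minimum, that is 4.9 kcal/mol higher, in electronic energy in the gas phase.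

Next comes another functional on the basis set of the reference. With B3LYP-D3(BJ)/def2-SVP as the reference, PBE0-D3(BJ)/def2-SVP//B3LYP-D3(BJ)/def2-SVP gives a barrier, counted from the reactant at its lowest located minimum, that is 1.9 kcal/mol lower, in electronic energy in the gas phase.

What about a further functional on that same basis set? With B3LYP-D3(BJ)/def2-SVP as the reference, ωB97X-D/def2-SVP//B3LYP-D3(BJ)/def2-SVP moves the barrier, counted from the reactant at its lowest located minimum, by no more than 0.9 kcal/mol, in electronic energy in the gas phase: the two values count as about the same.

Now keep that functional and change the basis set. With B3LYP-D3(BJ)/def2-SVP as the reference, ωB97X-D/def2-TZVP//B3LYP-D3(BJ)/def2-SVP gives a barrier, counted from the reactant at its lowest located minimum, that is 2.2 kcal/mol higher, in electronic energy in the gas phase.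

So how high is the barrier itself? Here are the values, with the reference at the head and the other levels in the same order as before. The barrier in electronic energy above the reactant at its lowest located minimum in the gas phase, always with the saddle point and the minima on both sides as optimised at B3LYP-D3(BJ)/def2-SVP, comes to 38.0 kcal/mol at B3LYP-D3(BJ)/def2-SVP, 42.9 kcal/mol at B3LYP/6-31G(d), 36.1 kcal/mol at PBE0-D3(BJ)/def2-SVP, 38.9 kcal/mol at ωB97X-D/def2-SVP and 40.2 kcal/mol at ωB97X-D/def2-TZVP.

Now the reaction energies, in that same order. The calculation gives an 8.4 kcal/mol reaction energy at B3LYP-D3(BJ)/def2-SVP in the gas phase, in electronic energy, between the reactant and the product, each at its lowest located minimum. The first single point yields a 9.5 kcal/mol reaction energy at B3LYP/6-31G(d)//B3LYP-D3(BJ)/def2-SVP in the gas phase, in electronic energy, between the reactant and the product, each at its lowest located minimum. Next comes an 8.5 kcal/mol reaction energy at PBE0-D3(BJ)/def2-SVP//B3LYP-D3(BJ)/def2-SVP in the gas phase, in electronic energy, between the reactant and the product, each at its lowest located minimum. Then you have a 6.5 kcal/mol reaction energy at ωB97X-D/def2-SVP//B3LYP-D3(BJ)/def2-SVP in the gas phase, in electronic energy, between the reactant and the product, each at its lowest located minimum. The last single point yields a 5.1 kcal/mol reaction energy at ωB97X-D/def2-TZVP//B3LYP-D3(BJ)/def2-SVP in the gas phase, in electronic energy, between the reactant and the product, each at its lowest located minimum.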